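`C[N+:2](C)([O-:9])[CH2:4][C:6]#[C:1]c1ccc(Cl)cc1`

Two methyl groups, the oxygen O9 and the methylene carbon C4 sit on the nitrogen N2 in the reaction as drawn, `C[N+:2](C)([O-:9])[CH2:4][C:6]#[C:1]c1ccc(Cl)cc1>>C[N:2](C)[O:9][C:1](c1ccc(Cl)cc1)=[C:6]=[CH2:4]`. The step drawn here, read from left to right, is a [2,3] shift of propargylamine N-oxides to O-allenyl hydroxylamines.

The reactant `C[N+:2](C)([O-:9])[CH2:4][C:6]#[C:1]c1ccc(Cl)cc1` is an amine oxide, with a formal positive charge on N2 and a formal negative charge on O9. C4 links N2 to the alkyne carbon C6, and C6 is triply bonded to C1, which carries a para-chlorophenyl ring. O9 and C1 are therefore joined in the reactant through the chain of N2, C4 and C6. The product `[CH2:4]=[C:6]=[C:1]([O:9][N:2](C)C)c1ccc(Cl)cc1` is an allene, with C6 as its central carbon, C4 as its terminal methylene, and C1 bearing both the aryl ring and O9. C1-O9 forms, a new bond from the oxide oxygen to the aryl-bearing alkyne carbon. C4-N2 breaks, and C4 is left bonded to C6 alone among the heavy atoms. C6-C4 rises to a double bond. C1-C6, triple in the reactant, is a double bond in the product. N2 and O9 carry no formal charge in the product.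

A solvent model enters by single points alone, on the geometries optimised in the gas phase; barriers are heights above the reactant at its lowest located minimum; all barriers rest on electronic energies from B3LYP-D3(BJ)/def2-SVP. This step's barrier stands at 12.5 kcal/mol in the gas phase and at 15.0 kcal/mol in a conductor-like polarizable continuum model of toluene, a shift of +2.5 kcal/mol with the change of medium. In the class as counted, 36 steps, the median shift of the barrier is +1.6 kcal/mol; eight of ten lie between +1.1 kcal/mol and +2.5 kcal/mol; this step is one of the counted; it lies at the upper edge of that span. For a further step that belongs to this class, add 1.6 kcal/mol to the value in the gas phase, and the result estimates that step's barrier in the conductor-like model of toluene, the margin being 0.9 kcal/mol, the span's greatest distance from the median; the margin is on the shift alone, not on how true the continuum model is; the margin of this class is larger than half of its median shift (0.9 kcal/mol against 1.6 kcal/mol): in eight of ten counted steps the barrier shifts the same way, by +1.1 kcal/mol at one end and +2.5 kcal/mol at the other, so the class gives the direction and not the size. Taking this step as the case, 12.5 kcal/mol plus 1.6 kcal/mol is 14.1 kcal/mol, beside 15.0 kcal/mol computed in the conductor-like model of toluene, and that leaves 0.9 kcal/mol, inside the margin; had nothing been added, 2.5 kcal/mol would lie between the two. This step's gas-phase barrier is better taken from ωB97M-V/def2-TZVP, which on the same geometries gives 22.2 kcal/mol.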